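The chloro member: `C[C@H:8]1[C:5](=O)[CH:7]=[C:9]1Cl>>C/[CH:8]=[C:9](\Cl)[CH:7]=[C:5]=O`

The 3-(trifluoromethyl)phenyl member: `C[C@H:8]1[C:5](=O)[CH:7]=[C:9]1c1cccc(C(F)(F)F)c1>>C/[CH:8]=[C:9](\c1cccc(C(F)(F)F)c1)[CH:7]=[C:5]=O`

Each of the two reactions drawn here, read from left to right, is an electrocyclic ring opening of a cyclobutenone to a vinylketene.

The single change between the two structures is the group on C9: a chlorine atom in the chloro member, and in the 3-(trifluoromethyl)phenyl member a benzene ring joined to C9 through a ring carbon, with the trifluoromethyl group at the meta position of that ring. All else in the two reactants is alike. Each holds a four-membered ring of the atoms C5, C7, C9 and C8. C5 is the carbonyl carbon. C7 carries one hydrogen and is double-bonded to C9. C8 is a stereocentre that carries one hydrogen and a methyl group, and it closes the ring through its bonds to C9 and C5. In both reactions C5-C8 breaks and the ring opens to a chain; no new bond forms between atoms that were apart. In the same step C7-C9 drops to a single bond, C5-C7 rises to a double bond, and C9-C8 rises to a double bond. C9 is no end of the breaking bond: it sits next to C8, one of the two ends, and it is an end of both C7-C9 and C9-C8. Each product is a vinylketene in which C5 is double-bonded to oxygen and to C7. C8 keeps its methyl group, which stands cis to the group on C9 across the new double bond as drawn. The stereocentre at C8 is gone.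

For either member a barrier is the height above the reactant at its lowest located minimum; all barriers here are electronic energies in the gas phase; which barrier is the lower is said only for gaps over 1.0 kcal/mol; one set of geometries, from B3LYP-D3(BJ)/def2-SVP, serves both levels. For the chloro member the barrier at B3LYP-D3(BJ)/def2-SVP is 22.8 kcal/mol, for the 3-(trifluoromethyl)phenyl member it is 25.0 kcal/mol; the chloro member's is the lower by 2.2 kcal/mol. At ωB97M-V/def2-TZVP one finds a barrier of 26.4 kcal/mol for the chloro member and of 27.7 kcal/mol for the 3-(trifluoromethyl)phenyl member; the chloro member's is the lower by 1.3 kcal/mol. Going from B3LYP-D3(BJ)/def2-SVP to ωB97M-V/def2-TZVP, the barrier of the chloro member moves by +3.6 kcal/mol, that of the 3-(trifluoromethyl)phenyl member by +2.7 kcal/mol; the gap between the two, counted as the 3-(trifluoromethyl)phenyl member's barrier less the chloro member's, changes from +2.2 kcal/mol to +1.3 kcal/mol, by 0.9 kcal/mol. Across 350 counted pairs of 307 reactions in this class, a barrier's move has a median size of 3.1 kcal/mol, a gap's move one of 0.5 kcal/mol, and eight of ten gaps move by no more than 0.9 kcal/mol; counted over the 237 pairs whose gap is called at B3LYP-D3(BJ)/def2-SVP: the same order at ωB97M-V/def2-TZVP in 192, the other order in none, too close to call in 45; this pair is one of those counted. Turning to a further pair of the class, take the gap at B3LYP-D3(BJ)/def2-SVP as the estimate of the gap at ωB97M-V/def2-TZVP, usually to within 0.9 kcal/mol; the barriers themselves move at least twice as far: 3.1 kcal/mol in the median against 0.5 kcal/mol; these numbers leave aside how near either level comes to the truth. This pair's gap moves by 0.9 kcal/mol, within the 0.9 kcal/mol that eight of ten keep; the chloro member has the lower barrier at B3LYP-D3(BJ)/def2-SVP and at ωB97M-V/def2-TZVP alike: the order holds.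

How often such an estimate holds was counted on some computed cases of the class; for further cases it may hold less often.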